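In the drawn reaction `[O:4]([C:7](=[O:5])N(C[C@]1(C)CC(C[C@H](O)C1)(C)C)c1cc(ccc1)C(F)(F)F)[C:2](C)(C)[CH3:6]>>FC(c1cc(N(C[C@]2(C[C@H](CC(C)(C2)C)O)C)[C:7]([OH:5])=[O:4])ccc1)(F)F.[C:2](C)(C)=[CH2:6]`, C7 is the carbonyl carbon of a carbamate. It bears the doubly bonded O5, the singly bonded O4 and a nitrogen, and that nitrogen carries an aryl ring with a trifluoromethyl group. O4 is joined to C2, a carbon with three methyl groups. C6 is one of these methyl carbons, and H6 is one of its hydrogens.

The drawing shows a loss of isobutene from a tert-butyl carbamate.

Which bonds have to change? O5-H6 forms, while O4-C2 and C6-H6 break. C7-O5 drops to a single bond, and C7-O4 and C2-C6 each rise to a double bond.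

What geometry should one expect from these structures? The forecaster reasoned that the tertiary center C2 would carry positive charge well. The forecaster pictured an ion-pair-like transition state with a cation-like fragment on a carbamate-like anion. It reasoned that this fragment would be strongly acidic and that O5 would pluck a proton from the methyl group. The forecaster expected H6 to lie between C6 and O5, with C6-H6 clearly stretched and O5-H6 not yet complete. It expected C6-H6 to be slightly shorter than O5-H6.

What barrier should one expect? The forecaster thought that donation from the nitrogen would make O5 more basic. The forecaster thought that the aryl ring with its trifluoromethyl group would reduce that basicity and stabilize the developing negative charge. These effects should largely offset each other. The forecaster judged that the charge separation would find no stabilization in the gas phase. It reasoned that loosening of the breaking bond would compensate for the frozen rotors, and that the free energy barrier should stay close to the enthalpic one.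

Now the geometry, beginning with the two bonds that break. The calculation gives an O4-C2 length of 1.46 Å at the path's start and C6-H6 measuring 1.09 Å at the path's reactant end. The forming bond has O5-H6 measuring 0.98 Å at the product end.

How long are the three bonds at the transition state? The optimised structure has O5-H6 measuring 1.39 Å and O4-C2 at 2.17 Å and C6-H6 at 1.26 Å at the saddle. The guess of 1.33 Å for O5-H6 proved 0.06 Å too short. The forecast of 1.29 Å for C6-H6 came out 0.03 Å too long.

Bond orders are of Wiberg's kind, from GFN2-xTB. The bonds to H6 show an O5-H6 bond order of 0.29 at the saddle point and a C6-H6 bond order of 0.53. The bond between O4 and C2 shows an O4-C2 bond order of 0.21. C7 carries a C7-O5 bond order of 1.34 and a C7-O4 bond order of 1.43. The methyl carbon C6 and C2 share a C2-C6 bond order of 1.36.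

How large is the barrier? The neural network potential OrbMol v2 produced energies and structures. The potential aims to copy ωB97M-V/def2-TZVPD. A small network taught on like steps at the potential's target DFT level adjusted the electronic energies and left the geometries unchanged. Barriers count from the minimum at the start of the path, in gas-phase free energy (1 atm, 298 K, Grimme's treatment of low modes). The step has a barrier of 36.4 kcal/mol. The blind forecast of 36.0 kcal/mol for the barrier proved 0.4 kcal/mol too low. The path began from a single starting conformer.

Where does the step come out? The calculation assigns it an energy of reaction of 8.9 kcal/mol, between the path's two minima, where the products lie together as one complex. Thermal terms come from the uncorrected potential.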